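Which bonds have to be made and broken in `C/[C:3](=[CH:2]/[C:5](C(F)(F)F)=[O:9])[O:8][C:7](=O)c1ccoc1>>C[C:3](/[CH:2]=[C:5](/C(F)(F)F)[O:9][C:7](=O)c1ccoc1)=[O:8]`? You make O9-C7 and you break O8-C7. The step drawn here, read from left to right, is a 1,5-shift of an acyl group between the two oxygens of an enol ester of a 1,3-dicarbonyl compound.

What is the reactant, then? Read it from the left. A methyl group stands on C3, and C3 carries a double bond to C2 and a single bond to O8. C2 bears one hydrogen and is joined by a single bond to C5. C5 carries the trifluoromethyl group and a double bond to O9. O8 is the ester oxygen: it links C3 to C7, the carbonyl carbon of the acyl group.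

And what does that acyl group hold? C7 has its own carbonyl oxygen, which carries no label and stays double-bonded on both sides of the arrow. C7 is also bonded to a furan ring, a five-membered ring with one oxygen, through a ring carbon that has no bond to that ring oxygen.

Which other bonds change in the same step? Look along the chain O8, C3, C2, C5, O9, which links the two oxygens. C5-C2 rises to a double bond, and C3-O8 rises to a double bond. O9-C5 drops to a single bond, and C2-C3 drops to a single bond.

What is new on the right of the arrow? C3 now bears a ketone oxygen beside its methyl group, and O9 now holds the acyl group as the ester oxygen on C5. The methyl group, the trifluoromethyl group and the furan ring keep their bonds as drawn.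

Barriers from the reactant at its lowest located minimum, in electronic energy, in the gas phase, on geometries optimised at B3LYP-D3(BJ)/def2-SVP. Between M06-2X/def2-TZVP and ωB97M-V/def2-TZVP this step's barrier moves by -2.6 kcal/mol: from 21.8 kcal/mol to 19.2 kcal/mol. The 160 steps of its class computed alike show -2.1 kcal/mol in the median for that change, eight of ten between -2.6 kcal/mol and -1.7 kcal/mol: this step lies at the lower edge of that span. Add the class's median to a barrier at M06-2X/def2-TZVP: in eight of ten or more of these steps the sum lay within 0.5 kcal/mol of the barrier at ωB97M-V/def2-TZVP; on a next step of the class allow for as much. Tried on this step: 19.7 kcal/mol expected, 19.2 kcal/mol found at ωB97M-V/def2-TZVP: off by 0.5 kcal/mol, inside the allowance.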